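In `COC(OC)[SiH2:1][CH2:8]/[CH:3]=[CH:7]/C>>COC(OC)[SiH2:1][C@@H:7](C)[CH:3]=[CH2:8]`, the bond to be made is Si1-C7 and the bond to be broken is Si1-C8. As drawn, from left to right, this step is a 1,3-silyl shift of an allylsilane. The reactant, `C/[CH:7]=[CH:3]/[CH2:8][SiH2:1]C(OC)OC`, is a silane whose silicon atom Si1 carries two hydrogens, a dimethoxymethyl group and a four-carbon chain attached through C8. Along that chain, C8 is a methylene carbon bonded to Si1 and to C3; C3 bears one hydrogen and is doubly bonded to C7; C7 bears one hydrogen and a methyl group. The C3-C7 double bond is drawn with the E configuration. The product, `[CH2:8]=[CH:3][C@H:7](C)[SiH2:1]C(OC)OC`, is an isomer of the reactant, with the same atoms joined in a new arrangement. Si1 now stands on C7, which bears Si1, C3, the methyl group and one hydrogen. These are four different groups, and the product is drawn as one configuration at that centre. C8 has become the methylene end of a terminal double bond, and C3 stands between it and C7. Within the three carbons C8, C3 and C7, C8-C3 rises to a double bond and C3-C7 drops to a single bond. Si1 thus changes its carbon partner from one end of the three-carbon unit to the other, in a single molecule with no second reactant. One bond forms and one breaks, and the other two changes are changes of bond order within the carbon unit. Si1 keeps its two hydrogens and its dimethoxymethyl group, whose two methoxy groups share one carbon bonded directly to Si1. No hydrogen changes its bonded partner. The reacting atoms differ in what they carry: C8 bears two hydrogens, C7 bears one hydrogen and the methyl group, and C3 bears one hydrogen in both structures. Silicon is attached to a primary carbon in the reactant and to a secondary carbon in the product. The double bond carries two carbon groups in the reactant and one carbon group in the product. A bond's progress is the share made of its change in Wiberg bond order from end to end of the path; the energies, electronic, in the gas phase, at B3LYP-D3(BJ)/def2-SVP, count from the minimum at the reactant end of the path. The barrier comes to 53.4 kcal/mol, the reaction energy to +4.5 kcal/mol. At the saddle point Si1-C7 measures 2.31 Å (bond order 0.27) and Si1-C8 measures 2.31 Å (bond order 0.26). 51%: so far, on the mean, the two forming and breaking bonds have come at the saddle point; over 45 steps of the class, computed alike, the median is 52%, and the middle eight tenths run from 50% to 54%: this step lies at the lower edge of that span, within a point of its end. Of these steps the half with a reaction energy of +4.2 kcal/mol or under has its saddle points at a median of 51%, the other half at 53%: in this class the bonds have come less far at the saddle points of the less uphill steps; this step is of the more uphill half. Beside two other classes computed alike, from the most downhill on, each with its median reaction energy and the median of how far the bonds have come at its saddle points: a 1,3-dipolar cycloaddition of a nitrile oxide to an alkene, 1,474 steps: -34.6 kcal/mol, 26%; a 1,3-dipolar cycloaddition of a nitrone to an alkene, 397 steps: -20.2 kcal/mol, 39%; this step's class, 45 steps: +4.2 kcal/mol, 52%. Of every 100 steps of this step's class 0 have the bond in Si1-C7's place further along at the saddle point, 100 the one in Si1-C8's place, and in 0 the two are level or no call can be made; in this step Si1-C8 is the further along. In this step's class the bonds have come within 2 points of the class's median in eight of ten or more of the steps: so much to allow for on a next step of the class; less far the less uphill that next step is. At the more reliable ωB97M-V/def2-TZVP the median reaction energy for the 1,3-dipolar cycloaddition of a nitrile oxide to an alkene would be about -45 kcal/mol in place of -34.6 kcal/mol.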